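Two bonds have to change in `c1c2c(c[c:9](nc2)[Cl:7])n(c1-c1cncc(c1)CNS(CC)(=O)=O)C.[NH:6]1CCCC1>>C1CCC[NH+:6]1[c:9]1cc2n(C)c(cc2cn1)-c1cc(CNS(=O)(=O)CC)cnc1.[Cl-:7]`: C9-N6 forms and C9-Cl7 breaks. The drawing shows an attack of a neutral amine on a chlorine-bearing heteroaryl carbon. The substrate carries a fused system of one six-membered and one five-membered ring. C9 bears Cl7 and has a ring nitrogen as neighbour. The pyrrolidine brings N6, which carries one hydrogen; in the product that hydrogen stands on N6 beside the new bond to C9, and N6 bears a positive formal charge. On the right side Cl7 is an anion, so two ions stand there.

One saddle point lies between these two sides. How high is it? In which kind of energy is that height stated, and from which zero is it counted? As a convention, values are gas-phase electronic energy, counted from the separate molecules, unless noted. Energies and coordinates stem from a neural network potential, OrbMol v2. Here the calculation shows a 23.6 kcal/mol barrier in electronic energy above the separate molecules. The path began from a single initial conformer.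

The next kind of energy is free energy. In the treatment of low modes after Grimme, each vibration's entropy lies between that of a harmonic oscillator and that of a free rotor, and the softer the vibration, the closer to the rotor, while zero-point energy and enthalpy stay harmonic. The saddle point there carries a 38.0 kcal/mol barrier in free energy (1 atm, 298 K, Grimme's treatment of low modes) above the isolated molecules. On the scale of free energy, the barrier counted from the isolated molecules stands 14.4 kcal/mol above its value in electronic energy.

Where does the count of a barrier begin? The separated molecules are one zero; the two partners held together in one minimum are another. The calculation also holds a 33.1 kcal/mol barrier in electronic energy above the two partners' complex. From the partners' complex the electronic barrier is 9.5 kcal/mol higher than from the separate molecules. Beside it stands a 33.9 kcal/mol barrier in free energy above the two partners' complex.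

The step has a -16.8 kcal/mol reaction energy in electronic energy from one end of the path to the other, the products lying together as an ion pair (from the complex, not from the separated molecules). The potential imitates ωB97M-V in def2-TZVPD. To agree with DFT on similar steps, the energy of the saddle point was lowered by three tenths of a kcal/mol.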